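`C[C:7](C[NH:2][OH:6])=[O:1]`

Let us start with the bookkeeping of bonds. N2-H2 breaks and O6-H6 breaks; C7-H2 forms and O1-H6 forms. You can follow all of this in the labelled equation `C[C:7](C[NH:2][OH:6])=[O:1]>>C[CH:7](C[N:2]=[O:6])[OH:1]`.

What do the drawn structures tell you? The reactant `C[C:7](=[O:1])C[NH:2][OH:6]` carries a ketone carbon, C7, and, one methylene group along, a nitrogen that bears a hydrogen and a hydroxyl group. Two hydrogens change places. H2 goes from nitrogen to the carbonyl carbon, and H6 goes from O6 to the carbonyl oxygen. As a result N2-O6 rises to a double bond and C7-O1 drops to a single bond, so the product `CC(O)CN=O` is an alcohol with a nitroso group at the end of the chain.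

How are the reacting atoms arranged at the saddle point? They form a ring of six atoms: C7, H2, N2, O6, H6 and O1.

Now you need an energy, and an energy always belongs to a level. Here is the convention for everything below: the level is B3LYP-D3(BJ)/def2-SVP in the gas phase and the energies are given in electronic energy, unless something else is named; a barrier is counted from the minimum at the reactant end of the path. The saddle point and the minima on both sides were optimised there, and every other level is a single point on those structures.

That leaves you with two questions. How high is the barrier for this double hydrogen transfer? And how does the number differ when another level is applied to the same structures?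

Take the shifts before the barriers, starting with the level that keeps the basis set. For this step, in electronic energy in the gas phase, the change from B3LYP-D3(BJ)/def2-SVP to B3LYP/def2-SVP//B3LYP-D3(BJ)/def2-SVP moves the barrier, counted from the minimum at the reactant end of the path, by 0.2 kcal/mol, which counts as about the same.

What about the remaining level? Here, in electronic energy in the gas phase, the change from B3LYP-D3(BJ)/def2-SVP to M06-2X/def2-TZVP//B3LYP-D3(BJ)/def2-SVP raises the barrier, counted from the minimum at the reactant end of the path, by 5.8 kcal/mol.

Now the barriers themselves, in that order of levels: keeping the structures of the saddle point and of the minima on both sides as B3LYP-D3(BJ)/def2-SVP gave them, the barrier in electronic energy above the minimum at the reactant end of the path in the gas phase is 52.8 kcal/mol at B3LYP-D3(BJ)/def2-SVP, 53.0 kcal/mol at B3LYP/def2-SVP and 58.6 kcal/mol at M06-2X/def2-TZVP.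

One thing remains: what does the step cost between its two end minima? At the geometry's own level the calculation finds a reaction energy in electronic energy between the minima at the two ends of the path at B3LYP-D3(BJ)/def2-SVP in the gas phase that comes to 16.0 kcal/mol. The second level yields a reaction energy in electronic energy between the minima at the two ends of the path at B3LYP/def2-SVP//B3LYP-D3(BJ)/def2-SVP in the gas phase that comes to 16.1 kcal/mol. For the third you get a reaction energy in electronic energy between the minima at the two ends of the path at M06-2X/def2-TZVP//B3LYP-D3(BJ)/def2-SVP in the gas phase that comes to 16.6 kcal/mol.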